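Notes for later, one step, as drawn: `CC[S@:5](=O)c1c(F)c(F)c(F)c(F)c1F.C[C:9](=[O:1])[O:4][OH:6]>>CC[S@:5](=O)(c1c(F)c(F)c(F)c(F)c1F)=[O:6].C[C:9]([OH:1])=[O:4]`.

The forecaster thought that S5 would be a weak nucleophile. It reasoned that a sulfur already oxidised would have lost much of its nucleophilicity. It argued that the pentafluorophenyl ring should pull electron density from S5 and blunt the lone pair further. The ethyl group was thought to give only slight compensation. The forecaster reasoned that the acetyl group would make O4 a good leaving oxygen and O1 a ready proton acceptor. It judged that this would lower the cost of breaking O6-O4. The forecaster concluded that the poor sulfur side would still keep the barrier above that of a simple sulfide oxidation. It reasoned that a weak nucleophile would demand a long stretch of O6-O4 before S5 could take over O6, and that the transition state would therefore be late. H6 was expected to be well on its way to O1 at that point.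

As drawn, from left to right, this step is an oxidation of a sulfoxide to a sulfone by a peracid.

Partner A is `CC[S@:5](=O)c1c(F)c(F)c(F)c(F)c1F`, which bears S5, and partner B is `C[C:9](=[O:1])[O:4][OH:6]`, which bears O1, H6, O4, O6 and C9.

Reading the drawing atom by atom: S5 carries the ethyl group, the pentafluorophenyl ring and one oxygen. In the peracid, H6, O6, O4, C9 and O1 make up one chain, with O1 as the carbonyl oxygen on C9. S5-O6 and H6-O1 form, while O6-H6 and O6-O4 break. C9-O1 drops to a single bond and O4-C9 rises to a double bond. The hydrogen thus travels from one end of the chain to the other, and the outer oxygen of the peroxide ends up on sulfur. The peroxide unit starts with an O6-H6 distance of 0.99 Å at the reactant end of the path and an O6-O4 distance of 1.43 Å.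

A glance at the frontier orbitals of the pair: the gap from the HOMO of partner A to the LUMO of partner B at B3LYP-D3(BJ)/def2-SVP, 6.3 eV, and the gap from the HOMO of partner B to the LUMO of partner A at B3LYP-D3(BJ)/def2-SVP, 6.2 eV, are about the same.

Energies now. Barriers are counted from the complex of the two partners; unless something else is named they are given in electronic energy, in the gas phase, at ωB97M-V/def2-TZVP//B3LYP-D3(BJ)/def2-SVP. One way into the climb is the split into distortion and interaction. The 3.2 kcal/mol of electronic energy to distort partner A, the 26.2 kcal/mol of electronic energy to distort partner B and the electronic interaction energy of -18.6 kcal/mol between them add up to the barrier of 10.8 kcal/mol in electronic energy above the separated molecules at B3LYP-D3(BJ)/def2-SVP in the gas phase. The electronic distortion energy of partner A at B3LYP-D3(BJ)/def2-SVP in the gas phase, 3.2 kcal/mol, is smaller than that of partner B, 26.2 kcal/mol. Back on the better footing of the complex, the calculation arrives at a barrier in electronic energy above the complex of the two partners at ωB97M-V/def2-TZVP//B3LYP-D3(BJ)/def2-SVP in the gas phase that comes to 27.5 kcal/mol. The blind forecast of 22.0 kcal/mol for the barrier in electronic energy above the complex of the two partners at ωB97M-V/def2-TZVP//B3LYP-D3(BJ)/def2-SVP in the gas phase lies 5.5 kcal/mol under the calculated value. Next comes a reaction energy in electronic energy between the minima at the two ends of the path at ωB97M-V/def2-TZVP//B3LYP-D3(BJ)/def2-SVP in the gas phase that comes to -72.4 kcal/mol.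

Now the saddle point itself, which has a single imaginary frequency of 392i cm-1. The path has a single stage. The motion across it splits like this: O6-O4 makes up 51% of the stretching of the four forming and breaking bonds in the imaginary mode, and S5-O6 makes up 42% of the stretching of the four forming and breaking bonds in the imaginary mode.

Geometry, bond by bond. The optimised structure has an S5-O6 distance of 2.07 Å at the transition state. On the proton's receiving end, the structure shows an H6-O1 distance of 1.61 Å. The forecast of 1.45 Å for H6-O1 is 0.16 Å shorter than the calculated value. The proton's present partner gives an O6-H6 distance of 1.02 Å. Then the peroxide link, with an O6-O4 distance of 1.82 Å. The forecast of 1.98 Å for O6-O4 is 0.16 Å longer than the calculated value.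

What about the electrons? Charges are IAO charges and bond orders are Wiberg bond orders in the IAO basis, at B3LYP-D3(BJ)/def2-SVP. The sulfur carries a charge of 1.09 e on S5 at the reactant end of the path and then a charge of 1.33 e on S5 at the transition state. The transferred oxygen carries a charge of -0.33 e on O6 at the reactant end of the path and then a charge of -0.48 e on O6 at the transition state. Between the molecules, partner A has given up 0.42 e of charge at the transition state, and partner B has taken up 0.42 e of charge at the transition state.

Last question: how far has each bond come? O6-O4 stands at 49% of its change in bond order at the transition state, and S5-O6 stands at 33% of its change in bond order. On the proton's two bonds, H6-O1 stands at 15% of its change in bond order, and O6-H6 stands at 10% of its change in bond order. Across all of them, the four forming and breaking bonds have made 27% of their change in bond order on average. The blind forecast that the transition state would be late does not hold: this is an early transition state.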